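`C[C:7](C)=[C:1]=O.C1C[CH:9]=[CH:4]1>>C[C:7]1(C)[C:1](=O)[C@H:4]2CC[C@@H:9]12`

`COC(=O)[C:7](C)=[C:1]=O.C1C[CH:9]=[CH:4]1>>COC(=O)[C@:7]1(C)[C:1](=O)[C@H:4]2CC[C@@H:9]12`

One class holds both reactions shown: taken from left to right as drawn, either one is a [2+2] cycloaddition of a ketene with an alkene to a cyclobutanone.

Same in both: cyclobutene stands on the left-hand side, the identical molecule in the two reactions, and its alkene carbons are C4 and C9. Its partner on that side is a ketene, with C7 double-bonded to C1 and the oxygen on C1. Each right-hand side is one molecule, a cyclobutanone fused to a second four-membered ring along a shared edge.

Reading the labels, for both reactions at once: C7-C9 forms and C1-C4 forms, two new single bonds. C7-C1 drops to a single bond. C4-C9 drops to a single bond too, and it is the shared edge of the product. The new ring runs C7, C1, C4, C9, with C1 as its ketone carbon.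

Now the one changed group. The methyl member has two methyl groups on C7; the methoxycarbonyl member has one methyl group and one methoxycarbonyl group there. The varied group is bonded directly to C7 on both sides, right on an atom whose bonds change. On the right-hand side, C7 is the ring carbon bonded to C1 and C9.

Right-hand side less left-hand side, taken between the separate, relaxed molecules of the two sides: that is either member's reaction energy; lower means further towards the negative; at 1.0 kcal/mol or less apart, two reaction energies are too close to call; what is compared throughout is the electronic reaction energy at B3LYP-D3(BJ)/def2-SVP; in the solvent model no structure is relaxed again: reactants and products stand as optimised in the gas phase.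

Taken in the gas phase, the reaction energy is -33.2 kcal/mol in the methyl member's case and -26.0 kcal/mol in the methoxycarbonyl member's; the difference comes to 7.2 kcal/mol, and the lower value belongs to the methyl member.

In a conductor-like polarizable continuum model of toluene the methyl member shows a reaction energy of -33.9 kcal/mol, the methoxycarbonyl member one of -26.8 kcal/mol; the two differ by 7.1 kcal/mol, with the methyl member the lower.

The methoxycarbonyl member's reaction energy less the methyl member's equals the energy of an exchange on paper, in which the methoxycarbonyl member's reaction runs forwards and the methyl member's backwards.

The methyl member's reaction energy shifts by -0.7 kcal/mol between the gas phase and the conductor-like model of toluene; the methoxycarbonyl member's shifts by -0.8 kcal/mol: the difference goes from +7.2 kcal/mol to +7.1 kcal/mol, a change of 0.1 kcal/mol.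

For this class the count runs over 45 pairs, which draw on 58 reactions: signs aside, the median is 0.8 kcal/mol for a reaction energy's shift and 0.3 kcal/mol for a difference's change, and 0.4 kcal/mol bounds the change in eight pairs out of ten; of 39 pairs with a lower member in the gas phase, that member is still the lower in the conductor-like model of toluene in 39, the other one in none, and the call is too close in none; this pair was itself counted.

For one more pair from the class, the difference in the gas phase serves as the estimate in the conductor-like model of toluene, to within 0.4 kcal/mol eight times out of ten; of the 39 ranked pairs the ranking survives in 39; single reaction energies are shifted at least twice as much, 0.8 kcal/mol against 0.3 kcal/mol in the median; agreement between the two settings is counted; the accuracy of the continuum model is a separate matter.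

In this pair the difference changes by 0.1 kcal/mol, within the rule's 0.4 kcal/mol; and the methyl member keeps the lower reaction energy from the gas phase to the conductor-like model of toluene.

How often such an estimate holds was counted on some computed cases of the class; for further cases it may hold less often.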